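We start at the reactant end of the path, and we put the whole step on the board: `O=c1o[cH:8][cH:3][cH:2][cH:5]1.CC(=O)O[CH:4]=[C:9](C)C>>CC(=O)O[C@H:4]1[C@@H:8]2OC(=O)[C@@H:5]([CH:2]=[CH:3]2)[C:9]1(C)C`. The step drawn here, read from left to right, is a Diels-Alder reaction of a 2-pyrone with an alkene. Let us read the left side slowly. The pyrone is a six-membered ring: one ring oxygen, one carbonyl carbon, and the four carbons C8, C3, C2 and C5 in a row. C8 carries the ring oxygen and C5 carries the carbonyl carbon, so these two atoms are the ends of that row of four. Drawn with localised bonds, the row has C5-C2 and C3-C8 as its double bonds, with C2-C3 as the single bond between them. Now the alkene. C4 carries an acetoxy group through its oxygen, and one hydrogen; C9 carries two methyl groups. C9-C4 is its double bond.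

On the right side, two bonds have formed: C5-C9 and C8-C4. C2-C3 rises to a double bond. C5-C2, C3-C8 and C9-C4 each drop to a single bond. The atoms C8, C3, C2, C5, C9 and C4 now make a new six-membered carbon ring, and the ring oxygen with the carbonyl carbon spans it as a bridge from C8 to C5. Every atom of the two molecules stays in the drawn product. C4 keeps its acetoxy group and C9 keeps both methyl groups, and each of them now has four single bonds.

That is the bookkeeping of the drawing. What the drawing leaves open is the height of the path and where along it the transition state stands. Two conventions go on the board beside the drawing. Barriers are counted from the complex of the two partners; unless something else is named they are given in electronic energy, in the gas phase, at B3LYP-D3(BJ)/def2-SVP. The bond orders are of Wiberg's kind, in the IAO basis.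

We now walk along the path from the reactant end, with our attention on the pairs C5 and C9, and C8 and C4: 26% into the stretch of the path in which the bonds change, the electronic energy at B3LYP-D3(BJ)/def2-SVP in the gas phase stands at 23.2 kcal/mol above the complex of the two partners; C5-C9 is 2.51 Å long (bond order 0.14), C8-C4 is 2.32 Å long (0.18). Where does the transition state lie? The transition state lies at 45% of the stretch of the path in which the bonds change. How high does it stand? We find a barrier in electronic energy above the complex of the two partners at B3LYP-D3(BJ)/def2-SVP in the gas phase that comes to 28.0 kcal/mol. Beside it stands a barrier in electronic energy above the complex of the two partners at ωB97M-V/def2-TZVP//B3LYP-D3(BJ)/def2-SVP in the gas phase that comes to 29.4 kcal/mol. How far have the two forming bonds come at the transition state? The two forming bonds have made 41% of their change in bond order at the transition state, on average: by that measure (under 40% early, over 60% late) it is central; where it lies on the way, in per cent of the stretch, is another measure. The path has a single stage.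

Then we look again at C5-C9 and C8-C4: 100% into the stretch of the path in which the bonds change, the electronic energy at B3LYP-D3(BJ)/def2-SVP in the gas phase stands at 4.0 kcal/mol below the complex of the two partners; C5-C9 is 1.75 Å long (bond order 0.85), C8-C4 is 1.59 Å long (0.93). At 100% of that stretch the path is not yet at its end: the energy there lies 7.6 kcal/mol above the minimum at the product end of the path. The calculation gives a reaction energy of -11.6 kcal/mol in electronic energy between the minima at the two ends of the path at B3LYP-D3(BJ)/def2-SVP in the gas phase. B3LYP-D3(BJ)/def2-SVP puts this step's reaction energy too high: on the same geometries ωB97M-V/def2-TZVP gives -20.7 kcal/mol.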